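`C=[C:4](O[CH3:9])[O:7]N`

Groups first, as drawn: C4 is an alkene carbon carrying two oxygens, in `C=[C:4](O[CH3:9])[O:7]N>>C=[C:4]1O[CH2:9]1.N[OH:7]`. What changes in this step is this: a carbon-carbon bond forms, a hydrogen-oxygen bond forms, a carbon-hydrogen bond breaks and a carbon-oxygen bond breaks; the class of this step holds steps that start from one molecule, taken from two public data sets and computed anew, that share one pattern of such changes with it. Of a structure only the changing bonds, and which of them have an atom in common, decide on membership; 10 non-hydrogen atoms is the largest member's size.

Reactant `C=[C:4](O[CH3:9])[O:7]N`, for my own later reference: C4 holds a terminal methylene through its double bond and has single bonds to two oxygens. One of them is the ether oxygen of a methoxy group, whose methyl carbon is C9, and H9 is one of the three hydrogens on C9. The other is O7, which is bonded to the nitrogen of an amino group. C4 and C9 are linked through the ether oxygen and by nothing else.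

Now the changes. C4-O7 breaks, which parts O7 and its amino group from C4. C9-H9 breaks and O7-H9 forms, handing H9 from carbon to oxygen. C9-C4 forms, a direct bond between the methyl carbon and the alkene carbon. At the saddle point C4, O7, H9 and C9 make up a ring of four atoms. New in `C=[C:4]1[CH2:9]O1` is a ring of three atoms, C4, C9 and the ether oxygen, with two hydrogens on C9 and the methylene double bond on C4. The other product, `N[OH:7]`, is hydroxylamine, with O7 bearing the former H9 and the amino group.

The geometries come from B3LYP-D3(BJ)/def2-SVP; the barriers, electronic energies in the gas phase, count from the minimum at the reactant end of the path. At B3LYP/def2-SVP this step's barrier is 97.8 kcal/mol, at B3LYP-D3(BJ)/def2-SVP 97.5 kcal/mol: a move by -0.3 kcal/mol. Among the 37 steps of its class computed alike the median move is -0.8 kcal/mol; between -1.6 kcal/mol and -0.3 kcal/mol lie eight of ten: this step lies at the upper edge of that span. Take the barrier at B3LYP/def2-SVP of a next step computed alike and add the median of its class; the barrier at B3LYP-D3(BJ)/def2-SVP should lie within 0.8 kcal/mol of that: of the steps counted, eight of ten or more bear that out. With nothing added this step's barriers at B3LYP/def2-SVP and at B3LYP-D3(BJ)/def2-SVP lie 0.3 kcal/mol apart; the sum with the median, 97.0 kcal/mol, is 0.5 kcal/mol off, within the allowance; on this step the median added makes the miss larger, not smaller. This step is itself among the 37 steps counted.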